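`C[C:9]1=[C:6](c2ccncc2)[CH2:4][O:5][S@:8](=O)[CH2:2]1`

A: Take the ring in which the bonds change: C9, C6, C4, O5, S8 and C2. As drawn it has six atoms, and the step as drawn is `C[C:9]1=[C:6](c2ccncc2)[CH2:4][O:5][S@:8](=O)[CH2:2]1>>C[C:9]([C:6](c1ccncc1)=[CH2:4])=[CH2:2].O=[S:8]=[O:5]`.

B: What has to happen to that ring?

A: C2-S8 and C4-O5 break, and the ring falls apart into `[CH2:2]=[C:9](C)[C:6](=[CH2:4])c1ccncc1` and `O=[S:8]=[O:5]`. In the drawing, C9-C6 drops to a single bond, while C2-C9, C6-C4 and O5-S8 each rise to a double bond.

As drawn, from left to right, this step is a retro-hetero-Diels-Alder loss of sulfur dioxide from a sultine to a diene.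

B: Which groups sit on the reacting atoms?

A: C9 carries a methyl group, C6 a pyridyl group, and S8 a second oxygen outside the ring.

B: Then the open questions concern the two breaking bonds. How long are they at the saddle point?

A: The reactant has C2-S8 at 1.85 Å at the reactant end of the path and C4-O5 at 1.42 Å. The stretched ring has 2.22 Å for C2-S8 and 1.99 Å for C4-O5 at the transition state. For the bonding, by bond order is meant the Wiberg bond order in the IAO basis, by charge the IAO charge, at B3LYP-D3(BJ)/def2-SVP.

B: How far has each breaking bond come?

A: C2-S8 has covered 51% of the way to its product bond order at the transition state, and C4-O5 has covered 60% of the way to its product bond order. The bond order of C2-S8 at the transition state, 0.45, is larger than that of C4-O5, 0.38.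

B: And the bonds that gain double-bond character, with the one between them?

A: The computed structure has a C2-C9 bond order of 1.33 at the transition state, a C6-C4 bond order of 1.42 and a C9-C6 bond order of 1.38.

B: Where does that place it between the two ends?

A: The saddle point is central.

B: Where does the charge go as the oxygen leaves carbon?

A: O5 carries a charge of -0.56 e on O5 at the reactant end of the path, then a charge of -0.69 e on O5 at the transition state.

B: How high is the barrier?

A: Unless something else is named, barriers are counted from the minimum at the reactant end of the path and given in free energy (harmonic, 1 M), in the gas phase, at ωB97M-V/def2-TZVP//B3LYP-D3(BJ)/def2-SVP. Level after level on the same structures (the saddle point and the minima on both sides, from B3LYP-D3(BJ)/def2-SVP), the barrier in free energy (harmonic, 1 M) above the minimum at the reactant end of the path in the gas phase reads 17.0 kcal/mol at B3LYP-D3(BJ)/def2-SVP, 25.7 kcal/mol at M06-2X/6-31G(d), 25.0 kcal/mol at ωB97X-D/def2-SVP, 21.5 kcal/mol at ωB97X-D/def2-TZVP and 22.0 kcal/mol at ωB97M-V/def2-TZVP.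

B: And where does the step end?

A: The calculation closes the path with a reaction energy of 2.5 kcal/mol at ωB97M-V/def2-TZVP//B3LYP-D3(BJ)/def2-SVP in the gas phase, in free energy (harmonic, 1 M), between the minima at the two ends of the path.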